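What does "the barrier" mean for the step `C/[N:1]=[N+:7](\C)[N-:6]c1ccccc1F.Cl[C:3]#[CH:2]>>C[N:1]1[N:7](C)[N:6](c2ccccc2F)[C:3](Cl)=[CH:2]1`, and which numbers can be quoted for it?

Two bonds have to be made, N1-C2 and N6-C3, and no bond is drawn as breaking. N1 is the end nitrogen with a methyl group. N7, in the middle of the chain, carries the other methyl group and the formal positive charge. N6, at the far end, carries the fluorophenyl ring and the formal negative charge. On the other partner, C2 bears the hydrogen and C3 bears the chlorine, so N1 bonds to the hydrogen-bearing carbon and N6 to the chlorine-bearing carbon. N1-N7 drops to a single bond, and C2-C3 drops from a triple to a double bond. The new ring holds N1, N7, N6, C3 and C2, five atoms in all.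

As drawn, from left to right, this step is a 1,3-dipolar cycloaddition of an azimine to an alkyne.

This step has one saddle point, yet several correct numbers can be quoted for its height. From which starting point is the height counted? Which method supplies the energy? What happens to the number when a continuum medium surrounds the molecules?

A convention comes ahead of any number: barriers are counted from the separated molecules; unless something else is named they are given in electronic energy, in the gas phase, at ωB97M-V/def2-TZVP//B3LYP-D3(BJ)/def2-SVP. For this saddle point the calculation gives a 16.6 kcal/mol barrier in electronic energy above the separated molecules at ωB97M-V/def2-TZVP//B3LYP-D3(BJ)/def2-SVP in the gas phase.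

The two partners also form a complex, and that minimum at the reactant end of the path is a starting point of its own. Reckoned on that footing, the saddle point has a 21.2 kcal/mol barrier in electronic energy above the complex of the two partners at ωB97M-V/def2-TZVP//B3LYP-D3(BJ)/def2-SVP in the gas phase. As for the distance between the two zeros, counted from the complex of the two partners the barrier in electronic energy at B3LYP-D3(BJ)/def2-SVP in the gas phase is 6.2 kcal/mol higher than counted from the separated molecules. One caution: in a basis of this size each partner borrows the other's basis functions once the two are close, which lowers the complex and the transition state by a few kcal/mol against the separated molecules (basis-set superposition).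

The second question concerns the method behind the energy. Across the methods, keeping the structures of the saddle point and of the minima on both sides as B3LYP-D3(BJ)/def2-SVP gave them, the barrier in electronic energy above the separated molecules in the gas phase is 10.7 kcal/mol at B3LYP-D3(BJ)/def2-SVP, 16.9 kcal/mol at ωB97X-D/6-311+G(d,p), 14.4 kcal/mol at ωB97X-D/def2-SVP and 16.6 kcal/mol at ωB97M-V/def2-TZVP. Two of these values can also be read as shifts. In the first case, going from B3LYP-D3(BJ)/def2-SVP to ωB97X-D/6-311+G(d,p)//B3LYP-D3(BJ)/def2-SVP, in electronic energy in the gas phase, raises the barrier, counted from the separated molecules, by 6.2 kcal/mol. In the second case, going from B3LYP-D3(BJ)/def2-SVP to ωB97X-D/def2-SVP//B3LYP-D3(BJ)/def2-SVP, in electronic energy in the gas phase, raises the barrier, counted from the separated molecules, by 3.7 kcal/mol.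

The third question remains, and four continuum settings answer it, two for each of two solvents. For the first solvent, going from the gas phase to a conductor-like polarizable continuum model of acetonitrile at B3LYP-D3(BJ)/def2-SVP, in electronic energy, raises the barrier, counted from the separated molecules, by 2.5 kcal/mol, and going from the gas phase to the SMD (solvation model based on density) continuum model of acetonitrile at B3LYP-D3(BJ)/def2-SVP, in electronic energy, raises the barrier, counted from the separated molecules, by 1.2 kcal/mol. For the second solvent, going from the gas phase to a conductor-like polarizable continuum model of toluene at B3LYP-D3(BJ)/def2-SVP, in electronic energy, raises the barrier, counted from the separated molecules, by 1.4 kcal/mol, and going from the gas phase to the SMD (solvation model based on density) continuum model of toluene at B3LYP-D3(BJ)/def2-SVP, in electronic energy, moves the barrier, counted from the separated molecules, by 0.1 kcal/mol, which counts as about the same.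

Where does the step lead, once the ring has closed? The path ends with a reaction energy in electronic energy between the minima at the two ends of the path at ωB97M-V/def2-TZVP//B3LYP-D3(BJ)/def2-SVP in the gas phase that comes to -54.5 kcal/mol. The calculation also gives a reaction energy in electronic energy between the minima at the two ends of the path at B3LYP-D3(BJ)/def2-SVP in the gas phase that comes to -53.3 kcal/mol.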